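The bonds to be made and broken in `C[N+:5]([CH-:6][C:2](C1CCC1)=[CH2:7])=[CH2:3]>>C[N:5]1[CH:6]=[C:2](C2CCC2)[CH2:7][CH2:3]1` are these: C3-C7 forms, and no bond breaks outright. N5-C3 drops to a single bond, C2-C7 drops to a single bond, and C6-C2 rises to a double bond. The step drawn here, read from left to right, is a 1,5-electrocyclisation of a C-vinyl azomethine ylide.

The reactant, `[CH2:7]=[C:2]([CH-:6][N+:5](=[CH2:3])C)C1CCC1`, has no net charge and is drawn with two formal charges on neighbouring atoms: N5 is positive and C6 is negative. N5 bears three carbon substituents: a methyl group, the methylene carbon C3, joined to it by a double bond, and C6, joined to it by a single bond. C6 carries one hydrogen and links N5 to C2. C2 carries the cyclobutyl group and is joined by a double bond to C7, a second methylene end. Read along the chain, the five atoms run C3, N5, C6, C2, C7, and both termini of that chain are methylene carbons, each with two hydrogens and no substituent. These termini are the atoms joined by the new bond. The methyl group on N5 and the cyclobutyl group on C2 stand outside the list of changing bonds, and the cyclobutyl group is intact on both sides of the arrow.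

The product, `C[N:5]1[CH:6]=[C:2](C2CCC2)[CH2:7][CH2:3]1`, carries no formal charges. New in it is a five-membered ring with nitrogen as its one heteroatom. The new bond C3-C7 closes that ring, C3 and C7 are now saturated ring carbons, and C6 and C2 share the one double bond of the ring, with C6 bearing its hydrogen and C2 its cyclobutyl group.

On geometries from B3LYP-D3(BJ)/def2-SVP throughout: electronic energies in the gas phase, with barriers from the reactant at its lowest located minimum. From B3LYP/def2-SVP to B3LYP-D3(BJ)/def2-SVP this step's barrier goes from 10.7 kcal/mol to 10.3 kcal/mol: by -0.4 kcal/mol. That move has a median of -0.5 kcal/mol in its class (49 steps computed alike) and runs from -1.0 kcal/mol to +0.1 kcal/mol in eight of ten: this step lies inside that span. The class's median move, -0.5 kcal/mol, is small: what counts on a next step of this class computed alike is the allowance: the barrier at B3LYP/def2-SVP with the median added came within 0.6 kcal/mol of the barrier at B3LYP-D3(BJ)/def2-SVP in eight of ten or more of these steps. For this step the sum is 10.2 kcal/mol and the barrier at B3LYP-D3(BJ)/def2-SVP 10.3 kcal/mol: 0.1 kcal/mol apart, within the allowance; taken as it is, the barrier at B3LYP/def2-SVP misses that at B3LYP-D3(BJ)/def2-SVP by 0.4 kcal/mol; this step is itself among the 49 steps counted.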